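Let us begin at the reactant end of the path, where you have two molecules and every bond stands as drawn. Here is the whole step: `[CH2:5]=[O+:8][O-:6].C1COC(C[OH:9])O1>>C1COC(C[O:9][CH2:5][O:8][OH:6])O1`. On the left you see `[CH2:5]=[O+:8][O-:6]`. Its carbon C5 is a methylene end, doubly bonded to O8, and O8 carries the positive charge while its neighbour O6 carries the negative one. Next to it you see `C1COC(C[OH:9])O1`. That molecule holds a five-membered ring with two oxygen atoms in it. The ring carbon between those two oxygens bears a one-carbon arm, and the arm ends in O9, with H9 on it. As drawn, from left to right, this step is a gas-phase addition of the O-H bond of a single water or alcohol molecule across a carbonyl oxide.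

Now read the right-hand side atom by atom. O9 is bonded to C5, C5 to O8, O8 to O6, and O6 carries the former H9. Compare that with the left-hand side and you can list the changes for yourself. C5-O9 forms. O6-H9 forms. O9-H9 breaks. C5-O8 drops to a single bond. So H9 passes from O9 to O6, and O9 becomes bonded to C5. O8 and O6 stay bonded on both sides of the arrow, and the right-hand side carries no formal charges.

For the numbers ahead, unless something else is named, an energy here is an electronic energy at B3LYP-D3(BJ)/def2-SVP in the gas phase, and a barrier is counted from the complex of the two partners. Likewise, by bond order is meant the Wiberg bond order in the IAO basis, by charge the IAO charge.

Now we walk the path. The path runs in one stage. Fix your eye on C5-O9, O6-H9 and O9-H9. At 1% of the stretch of the path in which the bonds change the electronic energy at B3LYP-D3(BJ)/def2-SVP in the gas phase is 4.7 kcal/mol above the complex of the two partners, with C5-O9 at 2.31 Å (bond order 0.14), O6-H9 at 1.69 Å (0.15), O9-H9 at 1.00 Å (0.72).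

Where does the transition state lie? The transition state lies at 25% of the stretch of the path in which the bonds change. And how high is it? The calculation gives a barrier in electronic energy above the complex of the two partners at B3LYP-D3(BJ)/def2-SVP in the gas phase that comes to 5.9 kcal/mol. Right beside it stands a barrier in electronic energy above the complex of the two partners at ωB97M-V/def2-TZVP//B3LYP-D3(BJ)/def2-SVP in the gas phase that comes to 4.5 kcal/mol. How far have the bonds come there? Judged by how far the bond changes have come at the transition state, 20% on average (under 40% early, over 60% late), the transition state is early; the per cent of the stretch says where it lies on the way, which is another measure.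

Now take H9, the atom that changes partners. Do its two bonds change together or one after the other? Along the path O6-H9 and O9-H9 change together. At the transition state, O6-H9 and O9-H9 are about equally far along at the transition state. For the new bond at C5, C5-O9 reaches half of its change at 39% of the stretch of the path in which the bonds change.

Look again at H9, this time with O6 and O9 in view, and keep C5-O9 in the picture as well. At 50% of the stretch of the path in which the bonds change the electronic energy at B3LYP-D3(BJ)/def2-SVP in the gas phase is 5.8 kcal/mol below the complex of the two partners, with C5-O9 at 1.88 Å (bond order 0.64), O6-H9 at 1.02 Å (0.67), O9-H9 at 1.50 Å (0.20). At 50% of that stretch the path is not yet at its end: the energy there lies 30.8 kcal/mol above the minimum at the product end of the path. For the step as a whole, you get a -36.6 kcal/mol reaction energy in electronic energy between the minima at the two ends of the path at B3LYP-D3(BJ)/def2-SVP in the gas phase.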